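`[H]/N=[C:5](\[N:1]=[C:9](N)N)[NH2:3]`

C5 carries a double bond to an imine nitrogen and a single bond to the amino nitrogen N3, C9 carries two further amino groups and a double bond to N1, and N1 bridges the two carbons: `[H]/N=[C:5](\[N:1]=[C:9](N)N)[NH2:3]>>N=[C:5]=[N:1][C:9](N)(N)[NH2:3]`. This step is classed by the bonds that change in it: a carbon-nitrogen bond forms, a carbon-nitrogen bond breaks, a carbon-nitrogen single bond becomes a double bond and a carbon-nitrogen double bond becomes a single bond; the other members are steps that start from one molecule, taken from a public data set and computed anew, that share this pattern. Membership goes by the changing bonds and by which of them share an atom, not by what else the molecule bears; the largest member has 10 non-hydrogen atoms. The reactant is one open-chain molecule of two carbons and five nitrogens, with each carbon bonded to three atoms and bearing no hydrogen. Counting along the chain from N3, the path runs through C5 and N1 to C9, and that carbon is the one N3 ends up on. The amino group N3 leaves C5 for C9: the C9-N3 bond forms and the C5-N3 bond breaks. Across the bridge, C9-N1 drops to a single bond and C5-N1 rises to a double bond. At the saddle point C5, N1, C9 and N3 make up a ring of four atoms. New in the product are a carbon C5 with two double bonds, one to N1 and one to the imine nitrogen, and a carbon C9 with four single bonds to nitrogen: N1, N3 and the two other amino groups. Electronic energies in the gas phase, barriers from the minimum at the reactant end of the path; both levels on geometries from B3LYP-D3(BJ)/def2-SVP. 52.6 kcal/mol at M06-2X/def2-TZVP, 50.9 kcal/mol at ωB97M-V/def2-TZVP: this step's barrier moves by -1.7 kcal/mol between the two. Its class, 116 steps computed alike, has a median of -1.6 kcal/mol for that change, with eight of ten from -2.4 kcal/mol to -0.6 kcal/mol: this step lies inside that span. What carries over to a next step computed alike is the barrier at M06-2X/def2-TZVP plus the class's median, with an allowance of 1.0 kcal/mol, as an estimate of the barrier at ωB97M-V/def2-TZVP: eight of ten or more of the counted steps lay inside. With nothing added this step's barrier at M06-2X/def2-TZVP lies 1.7 kcal/mol from the one at ωB97M-V/def2-TZVP; the class's median brings it to 51.0 kcal/mol, which is 0.1 kcal/mol off: within the allowance. This step belongs to the 116 steps counted.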